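Start with what you can read off this drawing: `N#CC[C:6]#[N+:7][S-:3].C[C:9](C)=[N:5]C(F)(F)F>>C[C:9]1(C)[C:6](CC#N)=[N:7][S:3][N:5]1C(F)(F)F`. Take the left-hand molecules one at a time. In the first, a cyano group sits on a methylene group, and that methylene group sits on C6. C6 is triple-bonded to N7, which carries the formal positive charge, and S3 on N7 carries the formal negative one. In the second, C9 bears two methyl groups and is double-bonded to N5, and N5 bears a trifluoromethyl group.

Now the right-hand side. What has changed? C6-C9 forms and S3-N5 forms. C9-N5 drops to a single bond, and C6-N7 is drawn double. How many atoms does the new ring hold? Count them and you get five: two carbons, a nitrogen, a sulfur and a second nitrogen. Every group you met on the left is still in place.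

As drawn, from left to right, this step is a 1,3-dipolar cycloaddition of a nitrile sulfide to an imine. This way round is computed here as a rival to the other one; whether partners of these two kinds take it in an experiment is not said here.

So what do you want to know? How high is the saddle point between these two sides? Does that height stay the same when you change the level or the medium? And where does the step end?

You need a convention for the energies, and here it is: unless something else is named, an energy here is an electronic energy at ωB97M-V/def2-TZVP on geometries from B3LYP-D3(BJ)/def2-SVP in the gas phase, and a barrier is counted from the separated molecules. For this saddle point, the calculation arrives at a barrier of 14.4 kcal/mol in electronic energy above the separated molecules at ωB97M-V/def2-TZVP//B3LYP-D3(BJ)/def2-SVP in the gas phase.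

Is that the only number you can quote? Look at the same geometries at other levels. Keeping the structures of the saddle point and of the minima on both sides as B3LYP-D3(BJ)/def2-SVP gave them, the barrier in electronic energy above the separated molecules in the gas phase is 8.7 kcal/mol at B3LYP-D3(BJ)/def2-SVP, 20.6 kcal/mol at B3LYP/6-31G(d), 9.4 kcal/mol at B3LYP-D3(BJ)/6-31G(d), 13.4 kcal/mol at ωB97X-D/def2-SVP and 14.4 kcal/mol at ωB97M-V/def2-TZVP.

Now measure against the level that supplied the geometries. Going from B3LYP-D3(BJ)/def2-SVP to B3LYP/6-31G(d)//B3LYP-D3(BJ)/def2-SVP, in electronic energy in the gas phase, raises the barrier, counted from the separated molecules, by 11.9 kcal/mol. Put the second basis-set comparison beside it: going from B3LYP-D3(BJ)/def2-SVP to B3LYP-D3(BJ)/6-31G(d)//B3LYP-D3(BJ)/def2-SVP, in electronic energy in the gas phase, moves the barrier, counted from the separated molecules, by 0.7 kcal/mol, which counts as about the same. Then take the other functional on the original basis set: going from B3LYP-D3(BJ)/def2-SVP to ωB97X-D/def2-SVP//B3LYP-D3(BJ)/def2-SVP, in electronic energy in the gas phase, raises the barrier, counted from the separated molecules, by 4.7 kcal/mol.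

And the medium? Take one solvent first. Going from the gas phase to a conductor-like polarizable continuum model of acetonitrile at B3LYP-D3(BJ)/def2-SVP, in electronic energy, raises the barrier, counted from the separated molecules, by 5.1 kcal/mol. Keep the solvent and change its treatment: going from the gas phase to the SMD (solvation model based on density) continuum model of acetonitrile at B3LYP-D3(BJ)/def2-SVP, in electronic energy, raises the barrier, counted from the separated molecules, by 6.0 kcal/mol. Now take the second solvent. Going from the gas phase to a conductor-like polarizable continuum model of toluene at B3LYP-D3(BJ)/def2-SVP, in electronic energy, raises the barrier, counted from the separated molecules, by 2.6 kcal/mol. Its second treatment completes the set: going from the gas phase to the SMD (solvation model based on density) continuum model of toluene at B3LYP-D3(BJ)/def2-SVP, in electronic energy, raises the barrier, counted from the separated molecules, by 4.0 kcal/mol.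

Where does the step lead?

The step has a reaction energy of -30.0 kcal/mol in electronic energy between the minima at the two ends of the path at ωB97M-V/def2-TZVP//B3LYP-D3(BJ)/def2-SVP in the gas phase.

The path shows a reaction energy of -18.4 kcal/mol in electronic energy between the minima at the two ends of the path at B3LYP-D3(BJ)/def2-SVP in the gas phase.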